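`CS[C:8]([O:1][CH2:4][C:3](c1ccncc1)=[CH2:9])=[S:2]`

Bonds to account for: S2-C9 has to be made and O1-C4 has to be broken, as drawn in `CS[C:8]([O:1][CH2:4][C:3](c1ccncc1)=[CH2:9])=[S:2]>>CS[C:8](=[O:1])[S:2][CH2:9][C:3](c1ccncc1)=[CH2:4]`.

The step drawn here, read from left to right, is a [3,3] rearrangement of an O-allylic thiono compound to the S-allylic thiolo compound, drawn as one step.

Each side is one neutral molecule, with no formal charges drawn. On the left, C8 is a thiocarbonyl carbon: double-bonded to S2, single-bonded to O1, and carrying a methylsulfanyl group. O1 leads on to the methylene carbon C4, C4 is attached to C3, and C3 is double-bonded to the methylene end C9. On the right, C8-O1 rises to a double bond and S2-C8 drops to a single bond. That makes C8 a carbonyl carbon with two sulfur neighbours, S2 and the sulfur of the methylsulfanyl group. In the carbon chain, C4-C3 rises to a double bond and C3-C9 drops to a single bond. C4 is now the methylene end of the alkene, and C9 is the saturated methylene attached to S2. C3 has no hydrogen on either side and carries a pyridine ring, attached through the ring carbon opposite the ring nitrogen. C4 and C9 each carry two hydrogens on both sides.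

The geometries come from B3LYP-D3(BJ)/def2-SVP and stay the same at both levels; reaction energies are differences between the reactant and the product, each at its lowest located minimum; all energies are electronic energies in the gas phase.

This step's reaction energy is -12.3 kcal/mol at M06-2X/def2-TZVP and -14.0 kcal/mol at ωB97M-V/def2-TZVP; the shift is -1.7 kcal/mol.

Among the 344 steps counted for this class, the same change of level shifts the reaction energy by -1.4 kcal/mol in the median, by -1.8 kcal/mol to -1.1 kcal/mol in eight of ten; among those counted, this step lies inside that span.

For a further step of this class, the reaction energy at ωB97M-V/def2-TZVP is estimated as the one at M06-2X/def2-TZVP less 1.4 kcal/mol, give or take 0.4 kcal/mol, that span's farthest reach from its median; that margin is on the change of level alone.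

Worked on this step, -12.3 kcal/mol less 1.4 kcal/mol makes -13.7 kcal/mol; the value computed at ωB97M-V/def2-TZVP is -14.0 kcal/mol, 0.3 kcal/mol away, inside the margin.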